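The forecaster was shown the drawn structures, the two bonds that change, the level, the medium and what was asked, and it saw no number of the calculation. The reaction as drawn is `c1(ccc2c(nc(N3CCCCC3)c[c:7]2[Cl:1])n1)N.C[S-:8]>>c12nc(N)ccc1[c:7]([S:8]C)cc(n2)N1CCCCC1.[Cl-:1]`. The drawing shows an attack of an anion at a halogen-bearing aromatic carbon. The substrate has two fused six-membered rings with one ring nitrogen in each. One ring bears the amino group, and the other bears Cl1 and a piperidine ring attached through its nitrogen. C7-S8 forms and C7-Cl1 breaks.

The forecaster reasoned that negative charge arriving at C7 would flow onto the ring nitrogen para to C7, and that this should be the main activation. The forecaster judged that the piperidinyl group would enrich that nitrogen and that the amino group would enrich the whole ring system, so the substrate should be only moderately electrophilic. The methanethiolate was thought to be a fairly stabilized anion, and it was mistakenly taken to be no aggressive nucleophile, when it is in fact a strong one. The forecaster reasoned that the two partners would be associated before the barrier, so loss of freedom should add little to it. The forecaster reasoned that chloride would hold negative charge better than the thiolate, so the exchange should be exothermic. The forecaster argued that an exothermic step would put the transition state on the addition side. The forecaster expected that C7-S8 would be well formed but long at the saddle point, and that C7-Cl1 would be stretched moderately.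

The origin of the energies and structures is a neural network potential, OrbMol v2. For the energies, the measure is gas-phase free energy (298 K and 1 atm, low modes treated after Grimme), from the two partners' complex, if nothing else is said. The calculated step has a barrier of 4.5 kcal/mol, and the blind forecast of 17.0 kcal/mol for the barrier proved 12.5 kcal/mol too high. The reaction as drawn has a -28.7 kcal/mol reaction energy, from the first minimum to the last, the products lying together as one complex. A single initial conformer lies behind the barrier.

For the bonds and the partners, GFN2-xTB yielded both the charges and the Wiberg bond orders. The methanethiolate has given up charge at the transition state, and the substrate has taken up charge at the saddle point.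

The carbon-sulfur bond is the next question. The product has a C7-S8 length of 1.78 Å at the product end. The saddle point shows C7-S8 measuring 2.56 Å in the transition state, and the forecast of 2.25 Å for C7-S8 proved 0.31 Å too short. The same structure has a C7-S8 bond order of 0.29.

The bond to chlorine comes next, with a C7-Cl1 bond order of 0.91. The reactant has C7-Cl1 measuring 1.73 Å at the reactant end of the path. The saddle point has a C7-Cl1 length of 1.77 Å at the saddle, and the forecast of 2.05 Å for C7-Cl1 came out 0.28 Å too long. The potential mimics ωB97M-V with def2-TZVPD. A shift fitted to DFT on related steps lowered the energy of the saddle point by three tenths of a kcal/mol.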